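`C[C:8](=[CH2:4])[CH-:1][N+:5]#[C:2]C1CCCC1>>C[C:8]1=[CH:1][N:5]=[C:2](C2CCCC2)[CH2:4]1`

`COC(=O)c1ccc([C:2]#[N+:5][CH-:1][C:8](C)=[CH2:4])cc1>>COC(=O)c1ccc([C:2]2=[N:5][CH:1]=[C:8](C)[CH2:4]2)cc1`

Each of the two reactions drawn here, read from left to right, is a 1,5-electrocyclisation of a C-vinyl nitrile ylide.

One group differs between the two structures: the substituent on C2, a cyclopentyl ring in the cyclopentyl member and a benzene ring bearing an ester group in the 4-(methoxycarbonyl)phenyl member. In that member the ester group stands para to the ring carbon bonded to C2, further off from the reacting atoms. The rest of the starting molecule is the same in both. N5 carries the positive formal charge and is triple-bonded to C2. C1, bonded to N5, carries the negative formal charge and one hydrogen. C1 is bonded to C8, which bears a methyl group and is double-bonded to the methylene end, C4. Read along the chain, the atoms run C2, N5, C1, C8, C4.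

For both members the drawing shows one new bond: C2-C4 forms and closes the chain into a ring. No bond breaks as drawn. In the same step C8-C4 drops to a single bond, C1-C8 rises to a double bond, and C2-N5 drops to a double bond. The group that differs sits directly on C2, one of the two atoms of the new bond.

The product of each member is a neutral ring of five atoms, four carbons and one nitrogen, with two double bonds. The methylene carbon C4 stands in that ring between C2 and C8.

A barrier means, for both members, the height above the reactant at its lowest located minimum; the numbers compared are electronic energies at B3LYP-D3(BJ)/def2-SVP; the energies in both media rest on the geometries optimised in the gas phase; a gap is called only where it is larger than 1.0 kcal/mol.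

In the gas phase the barrier is 13.9 kcal/mol for the cyclopentyl member and 12.6 kcal/mol for the 4-(methoxycarbonyl)phenyl member: the two lie 1.3 kcal/mol apart, and the 4-(methoxycarbonyl)phenyl member has the lower barrier.

The cyclopentyl member's barrier stands at 13.6 kcal/mol and the 4-(methoxycarbonyl)phenyl member's at 12.7 kcal/mol in a conductor-like polarizable continuum model of toluene: 0.9 kcal/mol apart, and so too close to call.

Going from the gas phase to the conductor-like model of toluene, the barrier of the cyclopentyl member moves by -0.3 kcal/mol, that of the 4-(methoxycarbonyl)phenyl member by +0.1 kcal/mol; taken as the 4-(methoxycarbonyl)phenyl member's barrier less the cyclopentyl member's, the gap is -1.3 kcal/mol in the gas phase and -0.9 kcal/mol in the conductor-like model of toluene, a move of 0.4 kcal/mol.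

Among 117 counted pairs that 104 reactions of the class form, the same change of medium moves a barrier by 0.2 kcal/mol in the median and a pair's gap by 0.1 kcal/mol, sizes without sign; eight of ten gaps move by 0.3 kcal/mol or less; among the 58 pairs with a called gap in the gas phase the order is the same in the conductor-like model of toluene for 54, the other way round for none and too close to call for 4; this pair is among those counted.

When a further pair of the class is taken up, take the gap in the gas phase as the estimate of the gap in the conductor-like model of toluene, usually to within 0.3 kcal/mol; against a gap's 0.1 kcal/mol, a barrier's own median move is 0.2 kcal/mol: twice as much or more; these numbers are on the change of medium alone, not on how true the continuum model is.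

The gap of this pair moves by 0.4 kcal/mol, which lies beyond the 0.3 kcal/mol that covers eight cases of ten; the order of the two is called in the gas phase and too close to call in the conductor-like model of toluene.

How often such an estimate holds was counted on some computed cases of the class; for further cases it may hold less often.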